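Read from left to right, `C[C:6]([CH:7]=[CH2:3])=[CH2:5].c1ccc([CH:2]=[S:1])cc1>>C[C:6]1=[CH:7][CH2:3][S:1][C@H:2](c2ccccc2)[CH2:5]1` asks for two new bonds. C5-C2 forms between a methylene end of the diene and the thiocarbonyl carbon, and C3-S1 forms between the other methylene end and the sulfur atom. C2-S1 drops to a single bond, C5-C6 drops to a single bond, C7-C3 drops to a single bond, and C6-C7 rises to a double bond. The product as drawn holds a ring of six atoms, with the phenyl group on C2 and the methyl group on C6. The step drawn here, read from left to right, is a hetero-Diels-Alder reaction of a diene with a thiocarbonyl compound.

At the saddle point of this step the reacting atoms form a ring of six atoms, and the shape is exo, with phenyl as the reference group. That saddle point and the minima on both sides were optimised at B3LYP-D3(BJ)/def2-SVP; every other level named below is a single point on those geometries. How high is the barrier at each level? How far apart do the levels put it for this one saddle point? What becomes of the reaction energy? Here the level is B3LYP-D3(BJ)/def2-SVP in the gas phase, energies are told in electronic energy and a barrier is measured from the separated molecules, save where something else is named.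

The shifts come before the barriers themselves. Take the basis set on its own to begin with: with B3LYP-D3(BJ)/def2-SVP as the reference, B3LYP-D3(BJ)/def2-TZVP//B3LYP-D3(BJ)/def2-SVP gives a barrier, counted from the separated molecules, that is 2.7 kcal/mol higher, in electronic energy in the gas phase. Next the basis set stays that of the geometry's own level and another functional comes in: with B3LYP-D3(BJ)/def2-SVP as the reference, PBE0-D3(BJ)/def2-SVP//B3LYP-D3(BJ)/def2-SVP gives a barrier, counted from the separated molecules, that is 2.4 kcal/mol lower, in electronic energy in the gas phase. The following level has its own functional and its own basis set: with B3LYP-D3(BJ)/def2-SVP as the reference, M06-2X/6-31G(d)//B3LYP-D3(BJ)/def2-SVP gives a barrier, counted from the separated molecules, that is 2.9 kcal/mol higher, in electronic energy in the gas phase. Two further levels share the basis set of the first single point. For one of them, with B3LYP-D3(BJ)/def2-SVP as the reference, ωB97X-D/def2-TZVP//B3LYP-D3(BJ)/def2-SVP gives a barrier, counted from the separated molecules, that is 7.0 kcal/mol higher, in electronic energy in the gas phase. For the other, with B3LYP-D3(BJ)/def2-SVP as the reference, ωB97M-V/def2-TZVP//B3LYP-D3(BJ)/def2-SVP gives a barrier, counted from the separated molecules, that is 5.6 kcal/mol higher, in electronic energy in the gas phase.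

What, then, are the barriers themselves? The calculation starts from a barrier that comes to 4.8 kcal/mol above the separated molecules, in electronic energy at B3LYP-D3(BJ)/def2-SVP in the gas phase. In the same order of levels, next stands a barrier that comes to 7.5 kcal/mol above the separated molecules, in electronic energy at B3LYP-D3(BJ)/def2-TZVP//B3LYP-D3(BJ)/def2-SVP in the gas phase. Then comes a barrier that comes to 2.4 kcal/mol above the separated molecules, in electronic energy at PBE0-D3(BJ)/def2-SVP//B3LYP-D3(BJ)/def2-SVP in the gas phase. The saddle point also carries a barrier that comes to 7.7 kcal/mol above the separated molecules, in electronic energy at M06-2X/6-31G(d)//B3LYP-D3(BJ)/def2-SVP in the gas phase. The series goes on with a barrier that comes to 11.8 kcal/mol above the separated molecules, in electronic energy at ωB97X-D/def2-TZVP//B3LYP-D3(BJ)/def2-SVP in the gas phase. It closes with a barrier that comes to 10.4 kcal/mol above the separated molecules, in electronic energy at ωB97M-V/def2-TZVP//B3LYP-D3(BJ)/def2-SVP in the gas phase.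

The reaction energies remain, in the same order of levels. The reference entry is a reaction energy of -36.1 kcal/mol between the separate, relaxed molecules of the two sides, in electronic energy at B3LYP-D3(BJ)/def2-SVP in the gas phase. Next stands a reaction energy of -31.6 kcal/mol between the separate, relaxed molecules of the two sides, in electronic energy at B3LYP-D3(BJ)/def2-TZVP//B3LYP-D3(BJ)/def2-SVP in the gas phase. After it comes a reaction energy of -46.0 kcal/mol between the separate, relaxed molecules of the two sides, in electronic energy at PBE0-D3(BJ)/def2-SVP//B3LYP-D3(BJ)/def2-SVP in the gas phase. The calculation then has a reaction energy of -41.6 kcal/mol between the separate, relaxed molecules of the two sides, in electronic energy at M06-2X/6-31G(d)//B3LYP-D3(BJ)/def2-SVP in the gas phase. The series goes on with a reaction energy of -38.7 kcal/mol between the separate, relaxed molecules of the two sides, in electronic energy at ωB97X-D/def2-TZVP//B3LYP-D3(BJ)/def2-SVP in the gas phase. It closes with a reaction energy of -40.1 kcal/mol between the separate, relaxed molecules of the two sides, in electronic energy at ωB97M-V/def2-TZVP//B3LYP-D3(BJ)/def2-SVP in the gas phase.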